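In `c1ccc(S/[CH:5]=[CH:3]/[CH:8]=[CH2:4])cc1.C[C:9]#[C:7]C#N>>C[C:9]1=[C:7](C#N)[C@H:5](Sc2ccccc2)[CH:3]=[CH:8][CH2:4]1`, a phenylthio group sits on C5, one end of the four-carbon chain, while the other end, C4, is a bare methylene end. On the other partner a cyano group sits on C7 and a methyl group on C9. As drawn, from left to right, this step is a Diels-Alder reaction with an alkyne as the dienophile. Two bonds form, C4-C9 and C5-C7, and close a six-membered ring. Within the chain, C8-C3 rises to a double bond, while C4-C8 and C3-C5 drop to single bonds. The triple bond C9-C7 becomes a double bond.

The forecaster reasoned that the phenylthio group on C5 would raise the highest occupied orbital of the diene and that the cyano group on C7 would lower the empty orbital of the alkyne. It expected the union of C5 with C7 to suit the largest orbital coefficients, which is right for the orientation but wrong for that bond itself, as those coefficients lie on C4 and C9, the atoms of the other new bond. The forecaster expected the alkyne to be somewhat less reactive than a comparable alkene. It expected the methyl group on C9 to dampen the electron deficiency. The forecaster reasoned that reaching the s-cis form would cost the diene some energy. It expected a barrier between those of an unactivated diene with an alkyne and a very strongly activated pair. The forecaster judged that turning two pi bonds into two new sigma bonds would be strongly exothermic. It expected an alkyne to release more energy than an alkene, and it reasoned that conjugation of the methyl and cyano groups with the new double bond would help further.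

How high is the saddle point? To fix the terms of the count, here the level is ωB97M-V/def2-TZVP//B3LYP-D3(BJ)/def2-SVP in the gas phase, energies are told in electronic energy and a barrier is measured from the separated molecules, save where something else is named. The calculation arrives at a barrier of 21.6 kcal/mol in electronic energy above the separated molecules at ωB97M-V/def2-TZVP//B3LYP-D3(BJ)/def2-SVP in the gas phase. The blind forecast of 18.0 kcal/mol for the barrier in electronic energy above the separated molecules at ωB97M-V/def2-TZVP//B3LYP-D3(BJ)/def2-SVP in the gas phase lies 3.6 kcal/mol under the calculated value.

Zero-point energy is the next term, and with it the saddle point carries a barrier of 23.0 kcal/mol in electronic energy with zero-point energy above the separated molecules at ωB97M-V/def2-TZVP//B3LYP-D3(BJ)/def2-SVP in the gas phase. The enthalpy of activation is the enthalpy difference between the saddle point and the starting point, which is electronic energy with the zero-point and thermal terms included. For this step that quantity appears as a barrier of 22.3 kcal/mol in enthalpy above the separated molecules at ωB97M-V/def2-TZVP//B3LYP-D3(BJ)/def2-SVP in the gas phase. The harmonic treatment of free energy yields a barrier of 35.7 kcal/mol in free energy (harmonic, 1 atm) above the separated molecules at ωB97M-V/def2-TZVP//B3LYP-D3(BJ)/def2-SVP in the gas phase. Treating the low modes after Grimme brings a barrier of 36.2 kcal/mol in free energy (low modes after Grimme, 1 atm) above the separated molecules at ωB97M-V/def2-TZVP//B3LYP-D3(BJ)/def2-SVP in the gas phase. A change of standard state leads to a barrier of 33.8 kcal/mol in free energy (harmonic, 1 M) above the separated molecules at ωB97M-V/def2-TZVP//B3LYP-D3(BJ)/def2-SVP in the gas phase. With both changes in place, the count stands as a barrier of 34.3 kcal/mol in free energy (low modes after Grimme, 1 M) above the separated molecules at ωB97M-V/def2-TZVP//B3LYP-D3(BJ)/def2-SVP in the gas phase.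

All of these counts start from the separated molecules. The two partners also form a complex at the reactant end of the path, and that minimum is a starting point of its own. Counted from there, the saddle point has a barrier of 23.7 kcal/mol in electronic energy above the complex of the two partners at ωB97M-V/def2-TZVP//B3LYP-D3(BJ)/def2-SVP in the gas phase. In free energy, the same zero carries a barrier of 27.8 kcal/mol in free energy (harmonic, 1 M) above the complex of the two partners at ωB97M-V/def2-TZVP//B3LYP-D3(BJ)/def2-SVP in the gas phase. Counted from the complex of the two partners the barrier in electronic energy at B3LYP-D3(BJ)/def2-SVP in the gas phase is 4.4 kcal/mol higher than counted from the separated molecules. One caution: in a basis of this size each partner borrows the other's basis functions once the two are close, which lowers the complex and the transition state by a few kcal/mol against the separated molecules (basis-set superposition).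

The step leads to `CC1=C(C#N)[C@H](Sc2ccccc2)C=CC1`. The step has a reaction energy that comes to -65.7 kcal/mol in electronic energy between the separate, relaxed molecules of the two sides at ωB97M-V/def2-TZVP//B3LYP-D3(BJ)/def2-SVP in the gas phase. The path has a reaction energy that comes to -59.2 kcal/mol in electronic energy between the minima at the two ends of the path at ωB97M-V/def2-TZVP//B3LYP-D3(BJ)/def2-SVP in the gas phase. The same path also has a reaction energy that comes to -56.3 kcal/mol in electronic energy between the minima at the two ends of the path at B3LYP-D3(BJ)/def2-SVP in the gas phase. As to the reaction energy, the blind forecast of -46.0 kcal/mol for the reaction energy in electronic energy between the separate, relaxed molecules of the two sides at ωB97M-V/def2-TZVP//B3LYP-D3(BJ)/def2-SVP in the gas phase lies 19.7 kcal/mol over the calculated value.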